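What does it do to this azide cycloaddition if the vinyl group on the azide is replaced by a cyanomethyl group?

Let us start with what the drawings tell us. The two azides are `C=C[N:7]=[N+:2]=[N-:4]` and `N#CC[N:7]=[N+:2]=[N-:4]`, and both meet the alkene `COC(OC)/[CH:8]=[CH:1]/C`. On the alkene, C8 carries the acetal group and C1 carries the methyl group. The group that varies stands directly on N7, an atom of the azide that takes part in the reaction. Two bonds form: N7-C8 and N4-C1. For the vinyl member this gives `C=C[N:7]1[N:2]=[N:4][C@@H:1](C)[C@@H:8]1C(OC)OC`, with a five-membered ring of N7, N2, N4, C1 and C8. In the vinyl azide, N7 is attached to a carbon of a double bond. In the cyanomethyl azide, N7 is attached to a saturated carbon that bears the cyano group.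

What might one foresee from this alone? The forecaster reasoned that the cyanomethyl group would act by induction alone and lower the acceptor orbital of the azide. It reasoned that the vinyl group would stabilise the azide through conjugation with the lone pair on N7. The forecaster expected part of that conjugation to be given up as N7 bonds to C8, which would raise the distortion cost. The vinyl group should also lower the acceptor level, but the forecaster judged the lost conjugation to weigh more. The forecaster concluded that the cyanomethyl azide would have the lower barrier, and it guessed a size for the gap.

The setting, unless another is named: electronic energy, ωB97M-V/def2-TZVP//B3LYP-D3(BJ)/def2-SVP, the gas phase, with a barrier measured from the separated molecules. The blind forecast that the cyanomethyl member would have the lower barrier holds: the barrier in electronic energy above the separated molecules at ωB97M-V/def2-TZVP//B3LYP-D3(BJ)/def2-SVP in the gas phase for the cyanomethyl member, 17.9 kcal/mol, is lower than that for the vinyl member, 19.9 kcal/mol. On the size of the gap, the blind forecast of 1.5 kcal/mol for the gap by which the cyanomethyl member would lie below the other, both barriers taken in electronic energy above the separated molecules at ωB97M-V/def2-TZVP//B3LYP-D3(BJ)/def2-SVP in the gas phase, came out 0.5 kcal/mol too small, which counts as a hit. Setting one member beside the other, the barrier in electronic energy above the separated molecules at ωB97M-V/def2-TZVP//B3LYP-D3(BJ)/def2-SVP in the gas phase of the vinyl member lies 2.0 kcal/mol above that of the cyanomethyl member.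

Now let us look at the two transition states. Bond orders are Wiberg bond orders in the IAO basis, at B3LYP-D3(BJ)/def2-SVP. The bond to ask about is N7-C8, on the atom that carries the varied group, and then N4-C1, at the other end of the azide. The two members are about the same in the mean share of their change in bond order that the two forming bonds have made, the share of its change in bond order that N7-C8 has made, the share of its change in bond order that N4-C1 has made and the synchronicity, all at the transition state. As for the position along the path, the transition state is early in both members.

Next, look at where the step ends: the reaction energy in electronic energy between the separate, relaxed molecules of the two sides at ωB97M-V/def2-TZVP//B3LYP-D3(BJ)/def2-SVP in the gas phase for the cyanomethyl member, -36.1 kcal/mol, and that for the vinyl member, -35.3 kcal/mol, are about the same. Finally, here are the two barriers once more, from the method that supplied the geometries: the barrier in electronic energy above the separated molecules at B3LYP-D3(BJ)/def2-SVP in the gas phase for the vinyl member, 13.4 kcal/mol, is higher than that for the cyanomethyl member, 10.8 kcal/mol.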